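`CO[C@H:9]([CH2:6][CH:7]=[CH2:2])[C:5](F)=[CH2:1]`

C9 bears a methoxy group and one hydrogen, and C5, its neighbour, bears a fluorine and is doubly bonded to the methylene end C1. C9 is also joined to the methylene carbon C6, and C6 to C7, which is doubly bonded to the methylene end C2. The step is drawn as `CO[C@H:9]([CH2:6][CH:7]=[CH2:2])[C:5](F)=[CH2:1]>>CO/[CH:9]=[C:5](\F)[CH2:1][CH2:2][CH:7]=[CH2:6]`. The step drawn here, read from left to right, is a Cope rearrangement.

Read from the structures, C2-C1 forms and C6-C9 breaks. C7-C6 rises to a double bond, as does C9-C5; C2-C7 drops to a single bond, as does C5-C1. The methoxy group and the fluorine end up on the two carbons of C9-C5. At the saddle point the reacting atoms form a ring of six atoms, a boat. That saddle point and the minima on both sides were optimised at B3LYP-D3(BJ)/def2-SVP, the geometry's own level; each other level here is a single point on those geometries. How high is the barrier at the geometry's own level, what does each other level do to it, and what energy separates the reactant from the product?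

Here the level is B3LYP-D3(BJ)/def2-SVP in the gas phase, energies are told in electronic energy and a barrier is measured from the reactant at its lowest located minimum, save where something else is named. With the basis set unchanged, set against B3LYP-D3(BJ)/def2-SVP, PBE0-D3(BJ)/def2-SVP//B3LYP-D3(BJ)/def2-SVP raises the barrier, counted from the reactant at its lowest located minimum, by 2.8 kcal/mol; both barriers are in electronic energy in the gas phase. With functional and basis set both exchanged, set against B3LYP-D3(BJ)/def2-SVP, M06-2X/6-31G(d)//B3LYP-D3(BJ)/def2-SVP raises the barrier, counted from the reactant at its lowest located minimum, by 6.0 kcal/mol; both barriers are in electronic energy in the gas phase. Two levels remain, and they share one basis set. At the first of them, set against B3LYP-D3(BJ)/def2-SVP, ωB97X-D/def2-TZVP//B3LYP-D3(BJ)/def2-SVP raises the barrier, counted from the reactant at its lowest located minimum, by 7.8 kcal/mol; both barriers are in electronic energy in the gas phase. At the second, set against B3LYP-D3(BJ)/def2-SVP, ωB97M-V/def2-TZVP//B3LYP-D3(BJ)/def2-SVP raises the barrier, counted from the reactant at its lowest located minimum, by 8.1 kcal/mol; both barriers are in electronic energy in the gas phase.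

Now the barriers themselves, in the same order of levels. The geometry's own level gives the step a 40.2 kcal/mol barrier above the reactant at its lowest located minimum, in electronic energy at B3LYP-D3(BJ)/def2-SVP in the gas phase. With the basis set unchanged, the step has a 43.0 kcal/mol barrier above the reactant at its lowest located minimum, in electronic energy at PBE0-D3(BJ)/def2-SVP//B3LYP-D3(BJ)/def2-SVP in the gas phase. Next comes a 46.2 kcal/mol barrier above the reactant at its lowest located minimum, in electronic energy at M06-2X/6-31G(d)//B3LYP-D3(BJ)/def2-SVP in the gas phase. The pair that shares a basis set opens with a 48.0 kcal/mol barrier above the reactant at its lowest located minimum, in electronic energy at ωB97X-D/def2-TZVP//B3LYP-D3(BJ)/def2-SVP in the gas phase. The closing entry is a 48.3 kcal/mol barrier above the reactant at its lowest located minimum, in electronic energy at ωB97M-V/def2-TZVP//B3LYP-D3(BJ)/def2-SVP in the gas phase.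

The reaction energies take the same order. The geometry's own level gives a reaction energy of 0.8 kcal/mol between the reactant and the product, each at its lowest located minimum, in electronic energy at B3LYP-D3(BJ)/def2-SVP in the gas phase. With the basis set unchanged, the step has a reaction energy of 0.6 kcal/mol between the reactant and the product, each at its lowest located minimum, in electronic energy at PBE0-D3(BJ)/def2-SVP//B3LYP-D3(BJ)/def2-SVP in the gas phase. Next comes a reaction energy of 2.1 kcal/mol between the reactant and the product, each at its lowest located minimum, in electronic energy at M06-2X/6-31G(d)//B3LYP-D3(BJ)/def2-SVP in the gas phase. The pair that shares a basis set opens with a reaction energy of 1.8 kcal/mol between the reactant and the product, each at its lowest located minimum, in electronic energy at ωB97X-D/def2-TZVP//B3LYP-D3(BJ)/def2-SVP in the gas phase. The closing entry is a reaction energy of 2.9 kcal/mol between the reactant and the product, each at its lowest located minimum, in electronic energy at ωB97M-V/def2-TZVP//B3LYP-D3(BJ)/def2-SVP in the gas phase.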